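Which bonds form and which are lost at the reacting atoms when the two molecules of `C[C:5](C)=[N+:1]=[N-:6].c1cc(C[C:7]#[CH:3])co1>>C[C:5]1(C)[N:1]=[N:6][C:7](Cc2ccoc2)=[CH:3]1` combine? On the left, `C[C:5](C)=[N+:1]=[N-:6]` has two methyl groups on C5, the carbon end of its diazo group, whose chain runs on through N1, which carries a positive formal charge, to N6, which carries a negative one. The alkyne `[CH:3]#[C:7]Cc1ccoc1` has a terminal carbon C3 that bears hydrogen and an inner carbon C7 that bears a methylene group, and this methylene group links C7 to a furan ring. As drawn, from left to right, this step is a 1,3-dipolar cycloaddition of a diazo compound to an alkyne. The right side is one molecule, `C[C:5]1(C)[CH:3]=[C:7](Cc2ccoc2)[N:6]=[N:1]1`, with a five-membered ring of C5, N1, N6, C7 and C3. Two new bonds close it: C5-C3 forms between the diazo carbon and the terminal alkyne carbon, and N6-C7 forms between the terminal nitrogen and the inner alkyne carbon. C5-N1 drops to a single bond, and C3-C7, a triple bond on the left, drops to a double bond. The formal charges on N1 and N6 are absent on the right. C5 is a ring carbon with four single bonds on the right, the one carbon of that kind in the ring. For both reaction energies the reactant side's energy is taken off the product side's: a difference between the separate, relaxed molecules of the two sides; throughout this class two molecules become one; geometries, harmonic frequencies and energies are all computed at B3LYP-D3(BJ)/def2-SVP in the gas phase. This step's reaction energy: -58.1 kcal/mol in electronic energy, -53.3 kcal/mol with zero-point energy; the correction is +4.8 kcal/mol. Joining two molecules into one turns part of their free motion into vibrations; each vibration holds zero-point energy even at absolute zero, and the product side carries more of that energy. Taking every class together, over 22,029 computed steps in which two molecules become one, none larger than 28 non-hydrogen atoms, the median of the corrections is +4.5 kcal/mol and four in five fall between +3.4 kcal/mol and +5.6 kcal/mol; for a similar step of a class not counted here: add 4.5 kcal/mol to its electronic reaction energy; margin 1.1 kcal/mol. That margin comes from the classes counted, most of them cycloadditions, and holds less often outside them. Within the class, over 479 counted steps, the correction has its median at +4.5 kcal/mol; +3.7 kcal/mol to +5.4 kcal/mol holds four of five; this step's own correction lies inside that range. The class's rule gives a further step's reaction energy with zero-point energy as its electronic reaction energy plus 4.5 kcal/mol, give or take 0.9 kcal/mol, as far as that range reaches from the median; a margin here is on the correction alone, not on the reaction energy's own accuracy. Worked on this step, the rule by the count of molecules gives -53.6 kcal/mol; computed: -53.3 kcal/mol; 0.3 kcal/mol apart, inside the count's margin of 1.1 kcal/mol. Worked with the class's median, -58.1 kcal/mol plus 4.5 kcal/mol comes to -53.6 kcal/mol, 0.3 kcal/mol from the computed -53.3 kcal/mol, inside the class's margin of 0.9 kcal/mol; the two estimates are equally close.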